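Bonds to make and break, by atom label, in this step: `O=[C:8]=[CH:7]/[CH:6]=[CH:2]\[CH:5]=[CH:4]\C(F)(F)F>>O=[C:8]1[CH:7]=[CH:6][CH:2]=[CH:5][C@@H:4]1C(F)(F)F`. The step drawn here, read from left to right, is a six-electron ring closure of a dienylketene to a cyclohexa-2,4-dienone. C8-C4 forms, and it is the one new bond on the product side. C8-C7 drops to a single bond. C7-C6 rises to a double bond. C6-C2 drops to a single bond. C2-C5 rises to a double bond. C5-C4 drops to a single bond. No atom pair loses its bond outright. The left side is an open chain: C8 is the ketene carbon, doubly bonded to the oxygen and to C7, and the chain runs on through C6, C2 and C5 to C4. The double bond between C6 and C2 is drawn cis, with C7 and C5 on one side. The double bond between C5 and C4 is drawn trans, with C2 and the trifluoromethyl group on opposite sides. C4 carries that trifluoromethyl group and one hydrogen. The right side is a six-membered carbocycle, and C8 is a ring ketone carbon there, bonded to the oxygen, C7 and C4. C4 has four single bonds on this side and is a stereocentre, drawn as one configuration. Electronic energies in the gas phase are used throughout; both levels are run on one set of geometries, from B3LYP-D3(BJ)/def2-SVP; each reaction energy is taken between the minima at the two ends of the path. From M06-2X/def2-TZVP to ωB97M-V/def2-TZVP this step's reaction energy goes from -23.6 kcal/mol to -25.6 kcal/mol: the reaction energy shifts by -2.0 kcal/mol. Among the 67 steps counted for this class, the shift has its median at -2.0 kcal/mol; -2.4 kcal/mol to -1.8 kcal/mol holds eight of ten; among those counted, this step lies inside that span. For a further step of this class, the reaction energy at ωB97M-V/def2-TZVP is estimated as the one at M06-2X/def2-TZVP less 2.0 kcal/mol; 0.4 kcal/mol is the margin, that span's farthest reach from its median; such a margin covers the move from one level to the other and says nothing of the error left at the second. Worked on this step, -23.6 kcal/mol less 2.0 kcal/mol makes -25.6 kcal/mol: the value at ωB97M-V/def2-TZVP, to the tenth.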